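The bonds to be made and broken in `O=c1o[cH:6][cH:5][cH:8][cH:7]1.CC(=O)O[CH:2]=[C:1](C)C>>CC(=O)O[C@H:2]1[C@@H:6]2OC(=O)[C@@H:7]([CH:8]=[CH:5]2)[C:1]1(C)C` are these: C7-C1 and C6-C2 form, and each of C7-C8, C5-C6 and C1-C2 drops to a single bond. The step drawn here, read from left to right, is a Diels-Alder reaction of a 2-pyrone with an alkene. The ring of the pyrone `O=c1[cH:7][cH:8][cH:5][cH:6]o1` has six atoms: the lactone carbonyl carbon, the ring oxygen and the four diene carbons C6, C5, C8 and C7, each of which bears one hydrogen. C6, one end of the diene, is bonded to the ring oxygen, and C7, the other end, is bonded to the carbonyl carbon. The alkene `CC(=O)O[CH:2]=[C:1](C)C` is an enol acetate. Its C2 bears one hydrogen and the acetate oxygen, and its C1 bears two methyl groups. Between the former diene ends, C8-C5 rises to a double bond. The product `CC(=O)O[C@H:2]1[C@H:6]2[CH:5]=[CH:8][C@H:7](C(=O)O2)[C:1]1(C)C` is a bicyclic lactone with a new six-membered carbocycle made up of C1, C2, C6, C5, C8 and C7, and the carbonyl carbon and ring oxygen now span C6 and C7 as a bridge. C6 now bears the ring oxygen, one hydrogen, C5 and C2. C7 bears the carbonyl carbon, one hydrogen, C8 and C1. C2 bears the acetate oxygen, one hydrogen, C1 and C6, and C1 bears its two methyl groups, C2 and C7. On geometries from B3LYP-D3(BJ)/def2-SVP throughout: electronic energies in the gas phase, with barriers from the separated molecules. From B3LYP-D3(BJ)/def2-SVP to ωB97M-V/def2-TZVP this step's barrier goes from 17.3 kcal/mol to 21.3 kcal/mol: by +4.0 kcal/mol. Eight of ten of the 180 steps of its class computed alike show a move between +3.9 kcal/mol and +6.2 kcal/mol, with a median of +4.7 kcal/mol: this step lies inside that span. A next step of this class computed alike: its barrier at B3LYP-D3(BJ)/def2-SVP plus the class's median, give or take 1.5 kcal/mol, is what to expect at ωB97M-V/def2-TZVP: it held in eight of ten or more of these steps. Two distances for this step: 4.0 kcal/mol between its barriers at B3LYP-D3(BJ)/def2-SVP and at ωB97M-V/def2-TZVP as they stand, 0.7 kcal/mol once the median is added (22.0 kcal/mol): the latter is within the allowance. This step is one of the 180 steps counted.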